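Look at the two structures with me. The forecaster thought at once of what the five-membered ring would give up. The reactant is `C[c:8]1[n:6]o[c:2](N)[cH:4]1`, a ring of five atoms with an amino group on C2 and a methyl group on C8. The product is `C[C:8]1=[CH:4][C:2]2(N)O[N:6]12`. What has to happen? C2-N6 forms, across the ring oxygen that sits between these two atoms. That closes a ring of three atoms, made of C2, the oxygen and N6. It shares its C2-N6 edge with a ring of four atoms, made of C2, C4, C8 and N6. No atom leaves the molecule.

How did the reasoning go from there? The forecaster reasoned that the delocalized ring would be traded for two small rings, so the product should lie high above the reactant. It reasoned that the barrier should be correspondingly high. The forecaster pictured the lone pair of the nitrogen attacking C2, with the oxygen expected to bend sharply to let the two atoms approach. The forecaster held that distortion and the lost delocalization would supply a large part of the climb. The forecaster argued that so costly a product should leave its mark on the saddle point, so the new bond was expected to be already rather short there. A late transition state was therefore the guess.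

Now to the calculation, geometry first. How close are the two atoms at the saddle point? The calculation gives a C2-N6 distance of 1.79 Å at the transition state, and the closed bond shows a C2-N6 distance of 1.47 Å at the product end of the path. How much of a bond is that? A note on terms: the charges are IAO charges and the bond orders are of Wiberg's kind, in the IAO basis, at B3LYP-D3(BJ)/def2-SVP. The calculation gives C2-N6 with a bond order of 0.45 at the transition state, and C2-N6 has covered 45% of the way to its product bond order. The rest of the ring at that point shows C2-C4 with a bond order of 0.96, C8-C4 with a bond order of 1.71 and C8-N6 with a bond order of 1.10. As for the course of events, along the path the bonds change in one stage.

You now need energies, and a convention for them: what follows is electronic energy at ωB97M-V/def2-TZVP on geometries from B3LYP-D3(BJ)/def2-SVP in the gas phase wherever nothing else is named, with each barrier counted from the minimum at the reactant end of the path. How high is the climb? The calculation gives a barrier of 76.8 kcal/mol in electronic energy above the minimum at the reactant end of the path at ωB97M-V/def2-TZVP//B3LYP-D3(BJ)/def2-SVP in the gas phase. For the whole step it gives a reaction energy of 67.0 kcal/mol in electronic energy between the minima at the two ends of the path at ωB97M-V/def2-TZVP//B3LYP-D3(BJ)/def2-SVP in the gas phase.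

Go through the guesses one by one. On the length: the blind forecast of 1.85 Å for C2-N6 at the transition state came out 0.06 Å too long, which counts as a hit. On the height: the blind forecast of 68.0 kcal/mol for the barrier in electronic energy above the minimum at the reactant end of the path at ωB97M-V/def2-TZVP//B3LYP-D3(BJ)/def2-SVP in the gas phase came out 8.8 kcal/mol too low. On the place of the saddle point along the path: the blind forecast that the transition state would be late does not hold: the saddle point is central.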